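Look at the two molecules as drawn before anything else. The imine `C/[N:6]=[CH:3]/C` has a methyl group on N6 and a methyl group and a hydrogen on C3, and a double bond joins these two atoms. The peracid `C[C:8](=O)[O:4]O` has a carbonyl carbon, C8, which bears a methyl group, the carbonyl oxygen and O4. O4 is the inner oxygen of the peroxide unit and carries the hydroxyl oxygen on its other side. The product is `C[N:6]([C:8](C)=O)[CH:3](C)[O:4]O`. What must happen to get there? N6-C8 forms, C3-O4 forms, and C8-O4 breaks. C3-N6 drops to a single bond. The reacting atoms N6, C8, O4 and C3 make up a ring of four atoms at the transition state.

What would you say from the structures alone? The forecaster reasoned that the lone pair on nitrogen should attack the carbonyl carbon at the outset. It reasoned that the acyl carbon should be a good electrophile because its oxygen substituent should leave readily. The forecaster expected the oxygen to let go of the acyl carbon afterwards and then to swing over to the imine carbon. It therefore pictured one saddle point shaped by the nitrogen-carbon bond, and it expected a second stage beyond it in which the carbon-oxygen bond would close. The forecaster judged that the saddle point would be central. On the height, the forecaster thought that a four-membered arrangement with separated charges and no surrounding medium should be costly, and it thought that the nucleophilic nitrogen and the good leaving group should keep the cost in check.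

Now walk along the computed path with me. Two conventions are needed for that. For the energies, unless something else is named, an energy here is an electronic energy at B3LYP-D3(BJ)/def2-SVP in the gas phase, and a barrier is counted from the complex of the two partners. For the bonds, bond orders are Wiberg bond orders in the IAO basis and charges are IAO charges.

Where do the three bonds stand in the middle of the stretch? Look at the acyl carbon, held between nitrogen and oxygen: 50% into the stretch of the path in which the bonds change, the electronic energy at B3LYP-D3(BJ)/def2-SVP in the gas phase stands at 39.6 kcal/mol above the complex of the two partners; N6-C8 is 1.61 Å long (bond order 0.72), C3-O4 is 2.32 Å long (0.14), C8-O4 is 1.89 Å long (0.42). Where is the top of the hill? In the calculation, the transition state lies at 56% of the stretch of the path in which the bonds change. On its position, the blind forecast that the transition state would be central holds: judged by how far the bond changes have come, the transition state is central.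

Next look at the imine carbon and its new oxygen neighbour at the product end: 100% into the stretch of the path in which the bonds change, the electronic energy at B3LYP-D3(BJ)/def2-SVP in the gas phase stands at 5.3 kcal/mol above the complex of the two partners; N6-C8 is 1.43 Å long (bond order 1.03), C3-O4 is 1.47 Å long (0.89), C8-O4 is 2.40 Å long (0.02).

Do the two new bonds change one after the other? N6-C8 reaches half of its change at 40% of the stretch of the path in which the bonds change, and C3-O4 reaches half of its change at 69% of that stretch. As for the sequence, the blind forecast that N6-C8 would change before C3-O4 along the path holds: along the path C3-O4 lags behind N6-C8. For the bond that breaks, along the path C8-O4 changes before C3-O4. And the shape of the path as a whole? The blind forecast that the path would run in two stages does not hold: the path has a single stage.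

How high is the hill? The path's own top corresponds to a barrier of 40.3 kcal/mol in electronic energy above the complex of the two partners at B3LYP-D3(BJ)/def2-SVP in the gas phase. A single-point energy on the same geometries yields a barrier of 42.7 kcal/mol in electronic energy above the complex of the two partners at ωB97M-V/def2-TZVP//B3LYP-D3(BJ)/def2-SVP in the gas phase. Concerning the height, the blind forecast of 30.0 kcal/mol for the barrier in electronic energy above the complex of the two partners at B3LYP-D3(BJ)/def2-SVP in the gas phase was 10.3 kcal/mol too low.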